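`O=c1o[cH:8][cH:9][cH:7][cH:1]1.CS/[CH:3]=[CH:2]/C`

Two bonds have to be made on this board, C1-C2 and C8-C3, and the reaction we are looking at is `O=c1o[cH:8][cH:9][cH:7][cH:1]1.CS/[CH:3]=[CH:2]/C>>CS[C@@H:3]1[C@@H:8]2OC(=O)[C@@H:1]([CH:7]=[CH:9]2)[C@H:2]1C`. As drawn, from left to right, this step is a Diels-Alder reaction of a 2-pyrone with an alkene.

Let us read the two partners slowly. The left-hand molecule is a six-membered ring that holds one oxygen atom and a carbonyl group. Going round from that ring oxygen we meet C8, C9, C7 and C1, and then the carbonyl carbon closes the circuit. The right-hand molecule is an alkene with its double bond between C2 and C3. C3 carries a sulfur atom with its methyl group, and C2 carries a methyl group of its own. So C8, bonded to the ring oxygen, has to meet C3, and C1, bonded to the carbonyl carbon, has to meet C2.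

The other bonds of the drawing change as well. C2-C3 drops to a single bond. C1-C7 and C9-C8 each drop to a single bond, and C7-C9 rises to a double bond. In the drawn product, C1 and C8 are joined by three links of two atoms each: C2 and C3, C7 and C9, and the carbonyl carbon with the ring oxygen.

We need two conventions on the board. Unless something else is named, barriers are counted from the complex of the two partners and given in electronic energy, in the gas phase, at B3LYP-D3(BJ)/def2-SVP. The bond orders are of Wiberg's kind, in the IAO basis and the charges are IAO charges. The path runs in one stage.

Let us put a finger on the pairs C1 and C2, and C8 and C3: at 24% of the stretch of the path in which the bonds change, the electronic energy at B3LYP-D3(BJ)/def2-SVP in the gas phase is 20.7 kcal/mol above the complex of the two partners, with C1-C2 at 2.45 Å (bond order 0.14), C8-C3 at 2.45 Å (0.14).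

Where does the transition state lie? The transition state comes at 49% of the stretch of the path in which the bonds change.

How high is the climb to that saddle point? The calculation finds a barrier that comes to 27.6 kcal/mol in electronic energy above the complex of the two partners at B3LYP-D3(BJ)/def2-SVP in the gas phase. Beside it stands a barrier that comes to 29.9 kcal/mol in electronic energy above the complex of the two partners at ωB97M-V/def2-TZVP//B3LYP-D3(BJ)/def2-SVP in the gas phase.

How far have the two forming bonds changed by then? The two forming bonds have made 42% of their change in bond order at the transition state, on average: by that measure (under 40% early, over 60% late) it is central; where it lies on the way, in per cent of the stretch, is another measure.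

Now we return to the atoms C1 and C2, and C8 and C3: at 97% of the stretch of the path in which the bonds change, the electronic energy at B3LYP-D3(BJ)/def2-SVP in the gas phase is 3.2 kcal/mol below the complex of the two partners, with C1-C2 at 1.74 Å (bond order 0.86), C8-C3 at 1.65 Å (0.92). At 97% of that stretch the path is not yet at its end: the energy there lies 11.2 kcal/mol above the minimum at the product end of the path. In the calculation, the step has a reaction energy that comes to -14.4 kcal/mol in electronic energy between the minima at the two ends of the path at B3LYP-D3(BJ)/def2-SVP in the gas phase. On the same geometries the more reliable ωB97M-V/def2-TZVP gives this step a reaction energy of -21.5 kcal/mol.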